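As drawn, the step reads `C/[N:8]=[C:7](\C)[O:3][c:2]1ccc(OC(F)(F)F)cc1>>C[N:8]([C:7](C)=[O:3])[c:2]1ccc(OC(F)(F)F)cc1`.

The step drawn here, read from left to right, is a Chapman rearrangement.

What sits on the reacting atoms of the reactant, `C/[N:8]=[C:7](\C)[O:3][c:2]1ccc(OC(F)(F)F)cc1`? C7 carries a methyl group, a double bond to N8 and a single bond to O3. N8 carries a methyl group of its own, and C7 is its one other neighbour. O3 has two neighbours, C7 and C2, and so links the open chain to the aryl group. C2 is a carbon of a benzene ring.

What else does that ring bear? The six-membered ring has a trifluoromethoxy group on the carbon para to C2, and hydrogen on each of its other four carbons. The trifluoromethoxy group lies outside the labelled atoms, and none of its bonds changes in this step.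

Which bonds change, and between which atoms? C2-O3 breaks, and C2-N8 forms. The aryl group thereby leaves O3 and ends up on N8. O3-C7 rises to a double bond, and C7-N8 drops to a single bond. Reactant and product are isomers, and no ring forms or opens in either drawn structure.

What is new in the product, `C[C:7](=[O:3])[N:8](C)[c:2]1ccc(OC(F)(F)F)cc1`? It is an amide with a new carbonyl group and a new bond from nitrogen to the ring. N8 now bears three carbons: its methyl group, C2 and C7. O3 now bears C7 alone.

On geometries from B3LYP-D3(BJ)/def2-SVP throughout: electronic energies in the gas phase, with barriers from the reactant at its lowest located minimum.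

At M06-2X/def2-TZVP this step's barrier is 42.9 kcal/mol, at ωB97M-V/def2-TZVP 40.0 kcal/mol: a move by -2.9 kcal/mol.

For that change the class's median is -3.1 kcal/mol over 117 steps computed alike; eight of ten lie between -3.9 kcal/mol and -2.7 kcal/mol; this step lies inside that span.

In eight of ten or more of these steps the class's median, added to the barrier at M06-2X/def2-TZVP, gave the barrier at ωB97M-V/def2-TZVP to within 0.8 kcal/mol: on a next step of the class computed alike allow for that much.

This step's own sum, 39.8 kcal/mol, misses its barrier at ωB97M-V/def2-TZVP by 0.2 kcal/mol: within the allowance; without the median added the miss is 2.9 kcal/mol; this step is itself among the 117 steps counted.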